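Across `O=[C:3]=[N:6]C(O)O.[CH4:5]>>O=[C:3]([NH:6]C(O)O)[CH3:5]`, the bonds to be made are C5-C3 and N6-H5, and the bond to be broken is C5-H5. What changes in this step is this: a carbon-carbon bond forms, a hydrogen-nitrogen bond forms, a carbon-hydrogen bond breaks and a carbon-nitrogen double bond becomes a single bond; the class of this step holds steps that start from two molecules, taken from a public data set and computed anew, that share one pattern of such changes with it. Membership goes by the changing bonds and by which of them share an atom, not by what else the molecules bear; the largest member has 10 non-hydrogen atoms.

The two molecules are an isocyanate and methane. In the isocyanate, C3 carries a double bond to its oxygen and a double bond to N6, and it bears no other atom. N6 bears one further carbon, and that carbon carries two hydroxyl groups and a hydrogen. C5 is the carbon of methane and H5 is one of its four hydrogens. C5-C3 joins the methane carbon to the carbon of the isocyanate group, N6-H5 places that hydrogen on the nitrogen, and N6-C3 drops to a single bond. At the saddle point the reacting atoms C3, N6, H5 and C5 form a ring of four atoms. The product is an amide: C3 now bears a methyl group, its oxygen and N6, and N6 bears C3, the former H5 and the carbon with the two hydroxyl groups.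

One level throughout, B3LYP-D3(BJ)/def2-SVP, gas phase, geometries and harmonic frequencies included; in this class two molecules meet at the saddle point; each barrier is taken from the separated molecules. The zero-point energy is the vibrational energy left at absolute zero; the saddle point's share less the starting point's is added to the electronic barrier. This step's barrier: 68.5 kcal/mol in electronic energy, 66.9 kcal/mol with zero-point energy; the correction is -1.6 kcal/mol. 75 of this class's steps give a median correction of -1.8 kcal/mol; their middle four fifths span -2.5 kcal/mol to -0.5 kcal/mol; the step told here lies inside that range. With 1.8 kcal/mol taken off, the electronic barrier met the barrier with zero-point energy within 1.3 kcal/mol in at least four of five counted steps; the same serves for a further step of the class. Checked on this step itself: 66.7 kcal/mol from the rule, 66.9 kcal/mol from the calculation, a distance of 0.2 kcal/mol, inside the margin.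

How often such an estimate holds was counted on some computed cases of the class; for further cases it may hold less often.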